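Start with what the drawing alone commits us to. The reaction is `C[NH:4][CH:7](C)[CH:6]=[O:8].[OH2:2]>>C[NH:4][CH:6]([OH:8])[CH:7](C)[OH:2]`. In `C[NH:4][CH:7](C)[CH:6]=[O:8]`, C7 carries a methyl group, a hydrogen and the nitrogen N4, and N4 carries a methyl group of its own and one hydrogen. Right next to C7 stands C6, the carbon of an aldehyde group, doubly bonded to O8. The other molecule, `[OH2:2]`, is water, and its O2 and H2 are the atoms that take part. In `C[NH:4][CH:6]([OH:8])[CH:7](C)[OH:2]`, N4 sits on C6, which also bears a hydroxyl group made of O8 and the former H2, while O2 sits on C7 as a second hydroxyl group.

Reading the two sides against each other settles the list of changes. C6-N4, O8-H2 and C7-O2 form, so three new bonds appear. O2-H2 and C7-N4 break, and C6-O8 drops to a single bond. The nitrogen has moved from one carbon to its neighbour, and water has been split across the remaining carbon and oxygen. At the transition state the reacting atoms form a ring of six atoms: C6, O8, H2, O2, C7 and N4.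

That is all the drawing grants. It names the bonds and leaves open everything a careful reader has to ask. Where on the path does the transition state lie? How high is it? Do these bonds change together or one after the other? Each question needs a number from the calculation, and each number needs its terms. Unless something else is named, an energy here is an electronic energy at B3LYP-D3(BJ)/def2-SVP in the gas phase, and a barrier is counted from the complex of the two partners. By bond order is meant the Wiberg bond order in the IAO basis.

Begin near the start of the stretch in which the bonds change. What has to be known there is where the atoms stand: how far is N4 from C6, how far is O2 from C7, and where is H2? At 2% of the stretch of the path in which the bonds change the electronic energy at B3LYP-D3(BJ)/def2-SVP in the gas phase is 19.1 kcal/mol above the complex of the two partners, with C6-N4 at 1.98 Å (bond order 0.27), O8-H2 at 1.89 Å (0.06), C7-O2 at 2.89 Å (0.00), O2-H2 at 0.97 Å (0.81), C7-N4 at 1.48 Å (0.92).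

Now the saddle point. Where along the stretch does it come, and where does it stand when measured by the bonds? The transition state comes at 61% of the stretch of the path in which the bonds change. Judged by how far the bond changes have come, the transition state is central. How high does the calculation place it? The climb amounts to a barrier of 55.0 kcal/mol in electronic energy above the complex of the two partners at B3LYP-D3(BJ)/def2-SVP in the gas phase. Beside it stands a barrier of 57.7 kcal/mol in electronic energy above the complex of the two partners at ωB97M-V/def2-TZVP//B3LYP-D3(BJ)/def2-SVP in the gas phase.

Next comes the question of sequence. Is there one stage of change or several? Along the path the bonds change in one stage. Which bond moves ahead of which? Along the path C6-N4 changes before C7-N4, and along the path C7-O2 lags behind C7-N4. What are the places on the path for the two bonds at N4? C6-N4 is half changed at 24% of the stretch of the path in which the bonds change, and C7-N4 is half changed at 54% of that stretch. And the hydrogen H2, which has to change oxygens? Along the path O8-H2 and O2-H2 change together.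

Past the saddle point, what has to be checked is the hydrogen again: which oxygen now holds H2, and how much of C7-N4 is left? At 76% of the stretch of the path in which the bonds change the electronic energy at B3LYP-D3(BJ)/def2-SVP in the gas phase is 40.0 kcal/mol above the complex of the two partners, with C6-N4 at 1.47 Å (bond order 0.94), O8-H2 at 1.08 Å (0.61), C7-O2 at 1.92 Å (0.64), O2-H2 at 1.42 Å (0.26), C7-N4 at 2.18 Å (0.14). The point at 76% of that stretch is not the path's end: its energy stands 46.2 kcal/mol above the minimum at the product end of the path. The step as a whole comes with a -6.2 kcal/mol reaction energy in electronic energy between the minima at the two ends of the path at B3LYP-D3(BJ)/def2-SVP in the gas phase.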